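`CC[C:5](c1n[nH]c2ccc(-c3ccccc3Cl)cc12)=[O:6].[RuH:3]1<-2<-3<-4<-5<-6(<-[NH2:1]CC[N]1S(=O)(=O)c1ccc(cc1)C)<-[c]1([cH]6[c]5(C)[cH]4[c]2(C)[cH]31)C`

A hydride, H3, and the amine nitrogen N1, which carries H1, sit directly on Ru3, and the partner is a ketone whose carbonyl carbon C5 holds an ethyl group and an indazole ring, the benzene part of that ring bearing a chlorophenyl group: `CC[C:5](c1n[nH]c2ccc(-c3ccccc3Cl)cc12)=[O:6].[RuH:3]1<-2<-3<-4<-5<-6(<-[NH2:1]CC[N]1S(=O)(=O)c1ccc(cc1)C)<-[c]1([cH]6[c]5(C)[cH]4[c]2(C)[cH]31)C>>CC[C@@H:5](c1n[nH]c2ccc(-c3ccccc3Cl)cc12)[OH:6].[Ru:3]<-1<-2<-3<-4<-56(<-[cH]7[c]1([cH]5[c]4([cH]2[c]73C)C)C)[N](CC[NH:1]6)S(=O)(c1ccc(cc1)C)=O`. The ligands on Ru3 at the start include mesitylene and a tosylated ethylenediamine. As drawn, the step is a transfer of two hydrogens, one from ruthenium and one from nitrogen, to a carbonyl group. In the drawing C5-H3 and O6-H1 form, and Ru3-H3 and N1-H1 break. In the drawn end, C5 carries O6, the former H3, the ethyl group and the indazole ring, and ruthenium keeps its ring ligand and both nitrogens, with N1 left holding its other hydrogen. Both energies and geometries stem from a neural network potential named OrbMol v2. The two drawn molecules make up a single complex at the start and at the end.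

The forecaster saw the structures, the type of step, the method and a remark on the start, but no number. The forecaster judged the hydride strongly hydridic, with the sulfonamide nitrogen and the electron-rich arene together pushing density onto ruthenium. It took the ketone for a fairly good acceptor, the electron-poor azole ring drawing on C5, while conjugation with that ring and the bulk of the ethyl group offset this somewhat. It reasoned that the acidic proton on N1 would hold O6 in a hydrogen bond from the outset, and that an attraction between the aromatic ring on C5 and the arene would further lower the barrier, which it therefore expected to be small. It expected a concerted but asynchronous transfer, with the hydride moving first and H1 crossing to O6 only later, leaving C5-H3 well shortened yet still long and Ru3-H3 only modestly stretched at the transition state. For the overall energy it weighed the new carbon-hydrogen and oxygen-hydrogen bonds against the lost carbonyl pi bond, its conjugation and the unsaturated metal. It judged that donation from the amido nitrogen to ruthenium and a hydrogen bond from the alcohol to that nitrogen would compensate in part, and it predicted a slightly uphill step.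

The hydride still bridges metal and carbon at the saddle point, nearer to carbon, while the proton is on the move. C5-H3 is 1.24 Å at the saddle, and Ru3-H3 reads 1.93 Å at the saddle point. On C5-H3 at the saddle point the forecaster named 1.52 Å, which is 0.28 Å too long, and on Ru3-H3 at the saddle the forecaster named 1.72 Å, which is 0.21 Å too short. O6-H1 is 1.39 Å at the saddle, and N1-H1 stands at 1.14 Å at the transition state. At the transition state O6-C5 stands at 1.33 Å, and Ru3-N1 is 2.10 Å in the transition state. At the saddle point the angle Ru3-H3-C5 comes to 145°, and the angle N1-H1-O6 measures 167° in the transition state. In the arrangement computed, the aromatic ring on C5 faces the ring ligand of Ru3. Bond lengths at the start and the end are left out, as too few were checked. A stop on the way, at an ion pair in which only the hydride has moved, is not ruled out by this method, and it would mean a second saddle point.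

OrbMol v2 aims to copy ωB97M-V/def2-TZVPD; a small network taught at that level on like steps corrected the electronic energies. Zero-point energy is missing from the electronic energies, while a hydrogen moves in this step. Counting starts at the starting form, with gas-phase electronic energy. The path crosses a barrier of 18.0 kcal/mol. The start is one located arrangement of the partners, in one conformer, which need not be the lowest. For the barrier the guess stood at 9.0 kcal/mol, 9.0 kcal/mol too low. The end lies 4.4 kcal/mol above the start. For end minus start the guess came to 4.0 kcal/mol, 0.4 kcal/mol too low.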